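Start with the bonds in `[CH2:3]=[S+:5][O-:4].C/[CH:7]=[CH:9]\c1cc(F)cc(F)c1>>C[C@H:7]1[CH2:3][S:5][O:4][C@H:9]1c1cc(F)cc(F)c1`. Two bonds form: C3-C7 and O4-C9. C3-S5 drops to a single bond, and C7-C9 drops to a single bond. As drawn, from left to right, this step is a 1,3-dipolar cycloaddition of a sulfine (a thiocarbonyl oxide) to an alkene.

Now read the two molecules as you would at the board. In `[CH2:3]=[S+:5][O-:4]` you have three atoms in a row: the methylene carbon C3, the sulfur S5 with its formal positive charge, and the oxygen O4 with its formal negative charge. The two ends of that chain are C3 and O4, and these are the atoms that take on new bonds. In `C/[CH:7]=[CH:9]\c1cc(F)cc(F)c1` the double bond runs between C7 and C9. C7 carries a methyl group, and C9 carries a benzene ring with two fluorine atoms on it. Follow the labels and you can see which end goes where: C3 goes to C7, and O4 goes to C9.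

Now turn to `C[C@H:7]1[CH2:3][S:5][O:4][C@H:9]1c1cc(F)cc(F)c1`. Its ring has five atoms. Walk round it and you pass C7, C3, S5, O4 and C9. C7 and C9 remain bonded to each other, and so do C3 and S5. No atom leaves, and neither formal charge is left in the drawing. The drawing leaves three things open: the height of the climb, the place of the transition state, and the order in which the two new bonds change.

Two conventions now. Energies are given in electronic energy at B3LYP-D3(BJ)/def2-SVP in the gas phase, unless something else is named, and a barrier is counted from the complex of the two partners. Also, bond orders are Wiberg bond orders in the IAO basis.

Where does the transition state lie? The transition state lies at 35% of the stretch of the path in which the bonds change, and judged by how far the bond changes have come, the transition state is early. Look at C3-C7 and O4-C9 there: at 35% of the stretch of the path in which the bonds change the electronic energy at B3LYP-D3(BJ)/def2-SVP in the gas phase is 18.7 kcal/mol above the complex of the two partners, with C3-C7 at 2.13 Å (bond order 0.42), O4-C9 at 2.40 Å (0.23).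

How high is the climb to this saddle point? The climb comes out as a barrier of 18.7 kcal/mol in electronic energy above the complex of the two partners at B3LYP-D3(BJ)/def2-SVP in the gas phase. Right beside it stands a barrier of 27.5 kcal/mol in electronic energy above the complex of the two partners at ωB97M-V/def2-TZVP//B3LYP-D3(BJ)/def2-SVP in the gas phase.

Which of the two new bonds has come further at this saddle point? At the transition state, O4-C9 is less advanced than C3-C7.

And do C3-C7 and O4-C9 change together or one after the other? Along the path O4-C9 lags behind C3-C7. You can mark each bond on the stretch: C3-C7 reaches half of its change at 39% of the stretch of the path in which the bonds change, and O4-C9 reaches half of its change at 62% of that stretch. The path has a single stage.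

Now look at C3-C7 and O4-C9 once again: at 77% of the stretch of the path in which the bonds change the electronic energy at B3LYP-D3(BJ)/def2-SVP in the gas phase is 3.9 kcal/mol below the complex of the two partners, with C3-C7 at 1.57 Å (bond order 0.95), O4-C9 at 1.98 Å (0.65). The point at 77% of that stretch is not the path's end: its energy stands 31.8 kcal/mol above the minimum at the product end of the path. The whole step comes with a reaction energy of -35.7 kcal/mol in electronic energy between the minima at the two ends of the path at B3LYP-D3(BJ)/def2-SVP in the gas phase. This step's numbers are for its exo transition state, which lies above the endo one. The def2-SVP basis is too small for the bonds of oxidised sulfur. On the same geometries the more reliable ωB97M-V/def2-TZVP gives this step a reaction energy of -29.8 kcal/mol.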